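`CC(=O)[C:6]#[N+:1][O-:9].C=CC[CH:8]=[CH2:4]`

The ring in which the bonds change has five atoms: C6, N1 and O9 of `CC(=O)[C:6]#[N+:1][O-:9]`, and C4 and C8 of `C=CC[CH:8]=[CH2:4]`. In the first molecule C6 carries an acetyl group and is drawn with a triple bond to N1, which bears a formal positive charge; O9, at the other end, bears the negative one. In the second molecule C4 is a terminal methylene carbon, drawn with a double bond to C8, and C8 is joined to a methylene group that carries a further vinyl group. That other double bond takes no part.

The product `C=CC[C@@H:8]1[O:9][N:1]=[C:6](C(C)=O)[CH2:4]1` shows what must happen. C6-C4 forms and O9-C8 forms, so a ring closes. C6-N1 drops to a double bond, and C4-C8 drops to a single bond. The acetyl group stays on C6, and the allyl group stays on C8, next to the ring oxygen.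

Three things are open. Where on the path does the transition state lie? How high is it? Do the two new bonds grow side by side, or one after the other?

To follow the bonds a measure is needed, and to follow the path an energy scale is needed. On the measure, bond orders are Wiberg bond orders in the IAO basis. On the scale, unless something else is named, an energy here is an electronic energy at B3LYP-D3(BJ)/def2-SVP in the gas phase, and a barrier is counted from the complex of the two partners.

The place to look at is the top of the path, with the two gaps across which the partners meet: carbon to carbon on one side, oxygen to carbon on the other. In the calculation, 24% into the stretch of the path in which the bonds change, the electronic energy at B3LYP-D3(BJ)/def2-SVP in the gas phase stands at 10.6 kcal/mol above the complex of the two partners; C6-C4 is 2.22 Å long (bond order 0.25), O9-C8 is 2.60 Å long (0.14).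

As to position, the transition state lies at 24% of the stretch of the path in which the bonds change.

How high is the climb? The path's own answer is a 10.6 kcal/mol barrier in electronic energy above the complex of the two partners at B3LYP-D3(BJ)/def2-SVP in the gas phase. A single-point energy on the same geometry yields a 12.7 kcal/mol barrier in electronic energy above the complex of the two partners at ωB97M-V/def2-TZVP//B3LYP-D3(BJ)/def2-SVP in the gas phase.

Beyond the top, the thing to watch is again the pair of gaps, now on the product side of the path, together with the energy relative to the complex. The computed path shows that 76% into the stretch of the path in which the bonds change, the electronic energy at B3LYP-D3(BJ)/def2-SVP in the gas phase stands at 18.8 kcal/mol below the complex of the two partners; C6-C4 is 1.57 Å long (bond order 0.93), O9-C8 is 2.03 Å long (0.61).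

What remains is the sequence of the two ring-closing bonds over the whole stretch. Each bond has a point at which its change is at the midpoint, and these points can be set on the same scale. For the carbon-carbon bond, C6-C4 reaches half of its change at 39% of the stretch of the path in which the bonds change. For the oxygen-carbon bond, O9-C8 reaches half of its change at 56% of that stretch.

On the sequence itself, along the path O9-C8 lags behind C6-C4.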